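Note to self on one step, groups before anything else. In `CC(=O)N[c:4]1nc[cH:5][n:6][n:8]1.Clc1ccc([C:1]#[CH:9])cc1>>CC(=O)N[c:4]1nc[cH:5][cH:9][c:1]1-c1ccc(Cl)cc1.[N:6]#[N:8]`, C4 carries the acetylamino nitrogen and has N8 beside it in the ring, while C5 carries a hydrogen and has N6 beside it. On the alkyne, C1 carries the chlorophenyl ring and C9 carries a hydrogen. So the carbon with the acetylamino group is joined to the carbon with the chlorophenyl ring through C4-C1, and the two hydrogen-bearing carbons are joined through C5-C9. Two bonds form, C4-C1 and C5-C9; two break, C4-N8 and N6-C5. N6 and N8 stay bonded to each other and leave as `N#N`. What remains is `CC(=O)N[c:4]1nc[cH:5][cH:9][c:1]1-c1ccc(Cl)cc1`, whose ring holds C4 and C5 joined through C1 and C9.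

As drawn, from left to right, this step is a Diels-Alder reaction of a triazine or pyridazine with an alkyne in which dinitrogen leaves in the same kinetic step. From the saddle point the path followed at this level leads down to the aromatic ring and dinitrogen and passes the bicyclic adduct's geometry without stopping at a minimum.

Open questions: how high is the saddle point, from which starting point is that height counted, how far does the number move when the level changes on the same geometries, and how far when a continuum medium is switched on?

Convention from here on: the setting, unless another is named: electronic energy, ωB97M-V/def2-TZVP//B3LYP-D3(BJ)/def2-SVP, the gas phase, with a barrier measured from the separated molecules. For this step the calculation arrives at a barrier of 24.2 kcal/mol above the separated molecules, in electronic energy at ωB97M-V/def2-TZVP//B3LYP-D3(BJ)/def2-SVP in the gas phase.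

That count starts from the two molecules apart. The two partners also form a complex, and the same saddle point counted from it carries a barrier of 31.8 kcal/mol above the complex of the two partners, in electronic energy at ωB97M-V/def2-TZVP//B3LYP-D3(BJ)/def2-SVP in the gas phase. The two starting points can be set against each other at the geometry's own level as well. There, counted from the complex of the two partners the barrier in electronic energy at B3LYP-D3(BJ)/def2-SVP in the gas phase is 10.0 kcal/mol higher than counted from the separated molecules. One caution: in a basis of this size each partner borrows the other's basis functions once the two are close, which lowers the complex and the transition state by a few kcal/mol against the separated molecules (basis-set superposition).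

Now the level, on unchanged geometries. In one line, the barrier in electronic energy above the separated molecules in the gas phase, always with the saddle point and the minima on both sides as optimised at B3LYP-D3(BJ)/def2-SVP, comes to 15.6 kcal/mol at B3LYP-D3(BJ)/def2-SVP, 20.1 kcal/mol at M06-2X/6-31G(d), 16.9 kcal/mol at PBE0-D3(BJ)/def2-TZVP, 24.8 kcal/mol at ωB97X-D/def2-TZVP and 24.2 kcal/mol at ωB97M-V/def2-TZVP. Shift by shift, in electronic energy in the gas phase, the change from B3LYP-D3(BJ)/def2-SVP to M06-2X/6-31G(d)//B3LYP-D3(BJ)/def2-SVP raises the barrier, counted from the separated molecules, by 4.5 kcal/mol. Next in the row, in electronic energy in the gas phase, the change from B3LYP-D3(BJ)/def2-SVP to PBE0-D3(BJ)/def2-TZVP//B3LYP-D3(BJ)/def2-SVP raises the barrier, counted from the separated molecules, by 1.3 kcal/mol. For the third functional, in electronic energy in the gas phase, the change from B3LYP-D3(BJ)/def2-SVP to ωB97X-D/def2-TZVP//B3LYP-D3(BJ)/def2-SVP raises the barrier, counted from the separated molecules, by 9.2 kcal/mol.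

Last come the continuum media, two models for each solvent. With acetonitrile, the barrier, counted from the separated molecules, moves by 0.9 kcal/mol on the way from the gas phase into a conductor-like polarizable continuum model of acetonitrile, at B3LYP-D3(BJ)/def2-SVP, in electronic energy: the two values count as about the same. With its other model, the barrier, counted from the separated molecules, rises by 2.9 kcal/mol on the way from the gas phase into the SMD (solvation model based on density) continuum model of acetonitrile, at B3LYP-D3(BJ)/def2-SVP, in electronic energy. Turning to toluene, the barrier, counted from the separated molecules, moves by 0.6 kcal/mol on the way from the gas phase into a conductor-like polarizable continuum model of toluene, at B3LYP-D3(BJ)/def2-SVP, in electronic energy: the two values count as about the same. With the second model of toluene, the barrier, counted from the separated molecules, rises by 3.9 kcal/mol on the way from the gas phase into the SMD (solvation model based on density) continuum model of toluene, at B3LYP-D3(BJ)/def2-SVP, in electronic energy.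

Where does the step lead? The path has a reaction energy of -87.8 kcal/mol between the minima at the two ends of the path, in electronic energy at B3LYP-D3(BJ)/def2-SVP in the gas phase. The step has a reaction energy of -92.2 kcal/mol between the minima at the two ends of the path, in electronic energy at ωB97M-V/def2-TZVP//B3LYP-D3(BJ)/def2-SVP in the gas phase.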